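`C[Se:2]c1ccc(C#N)cc1.FC(F)(F)[C:8](=[O:6])[O:3][OH:5]`

Notes to self on the selenium step. As drawn, Se2 carries two groups: a methyl group and a benzene ring, and that ring has a cyano group at the position opposite Se2. The other molecule is an open chain of atoms: C8 bears the trifluoromethyl group, a double bond to O6 and a single bond to O3; O3 is joined to O5, and O5 holds H5. So the oxygen O5 has O3 on one side and H5 on the other.

The whole step as drawn: `C[Se:2]c1ccc(C#N)cc1.FC(F)(F)[C:8](=[O:6])[O:3][OH:5]>>C[Se@@:2](c1ccc(C#N)cc1)=[O:5].FC(F)(F)[C:8]([OH:6])=[O:3]`. As drawn, from left to right, this step is an oxidation of a selenide to the selenoxide by a peracid.

Comparing the two sides, O5 ends up on Se2 and H5 ends up on O6. Se2-O5 forms and H5-O6 forms; O5-H5 breaks and O5-O3 breaks. That makes two bonds formed and two broken. In the product, Se2 is drawn with a double bond to O5. At the carbon, C8-O6 drops to a single bond and O3-C8 rises to a double bond, so the peracid side ends as the carboxylic acid with the former H5 on O6. The methyl group, the ring, the cyano group and the trifluoromethyl group keep all their bonds as drawn.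

Conventions to fix for these notes: unless the sentence names something else, read every energy as electronic energy at B3LYP-D3(BJ)/def2-SVP in the gas phase and every barrier as measured from the complex of the two partners. For the bonds, bond orders are Wiberg bond orders in the IAO basis.

The atoms to keep an eye on are Se2, O5, O3, H5 and O6. In the calculation, 1% of the way along the stretch of the path in which the bonds change, the electronic energy at B3LYP-D3(BJ)/def2-SVP in the gas phase lies 8.9 kcal/mol above the complex of the two partners; Se2-O5 measures 2.70 Å (bond order 0.10), H5-O6 measures 1.92 Å (0.06), O5-H5 measures 0.99 Å (0.77), O5-O3 measures 1.48 Å (0.88).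

Where does the transition state lie? The transition state comes at 24% of the stretch of the path in which the bonds change.

How high does that saddle point stand? The calculation puts it at an 11.0 kcal/mol barrier at B3LYP-D3(BJ)/def2-SVP in the gas phase, in electronic energy, above the complex of the two partners. Beside it stands a 16.3 kcal/mol barrier at ωB97M-V/def2-TZVP//B3LYP-D3(BJ)/def2-SVP in the gas phase, in electronic energy, above the complex of the two partners.

How far have the bonds come at that point? Judged by how far the bond changes have come at the transition state, 17% on average (under 40% early, over 60% late), the transition state is early; the per cent of the stretch says where it lies on the way, which is another measure.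

Which has moved further there, O5-O3 or O5-H5? At the transition state, O5-O3 is further along than O5-H5.

And Se2-O5 against O5-H5? Se2-O5 is further along than O5-H5 at the transition state.

Do the bonds change together or one after the other? Along the path O5-H5 lags behind O5-O3. Turning to Se2-O5, along the path H5-O6 lags behind Se2-O5. At H5 itself, along the path H5-O6 and O5-H5 change together. Overall, along the path the bonds change in one stage.

Next look at H5 with O5 and O6, and at O3. Along the computed path, 98% of the way along the stretch of the path in which the bonds change, the electronic energy at B3LYP-D3(BJ)/def2-SVP in the gas phase lies 13.1 kcal/mol below the complex of the two partners; Se2-O5 measures 1.75 Å (bond order 1.05), H5-O6 measures 1.21 Å (0.52), O5-H5 measures 1.38 Å (0.33), O5-O3 measures 2.42 Å (0.02).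

The path goes on beyond the point at 98% of that stretch: the energy there is still 24.8 kcal/mol above the minimum at the product end of the path. The step comes out with a reaction energy of -37.9 kcal/mol at B3LYP-D3(BJ)/def2-SVP in the gas phase, in electronic energy, between the minima at the two ends of the path.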